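`[CH:4]#[N+:3][S-:6].O=C/[CH:5]=[CH:7]/c1ccco1`

What does swapping the hydrogen on C4 for a cyanomethyl group do to this ring-forming reaction?

Start with what stays the same. In both reactions one partner is `O=C/[CH:5]=[CH:7]/c1ccco1`, an aldehyde whose carbon-carbon double bond runs between C5 and C7: the aldehyde group sits on C5 and the furan ring on C7. The other partner in both carries the chain C4, N3, S6, with a triple bond between C4 and N3 and formal charges on N3 and S6. The hydrogen member runs as `[CH:4]#[N+:3][S-:6].O=C/[CH:5]=[CH:7]/c1ccco1>>O=C[C@H:5]1[CH:4]=[N:3][S:6][C@@H:7]1c1ccco1`, and the cyanomethyl member as `N#CC[C:4]#[N+:3][S-:6].O=C/[CH:5]=[CH:7]/c1ccco1>>N#CC[C:4]1=[N:3][S:6][C@@H:7](c2ccco2)[C@@H:5]1C=O`. Read the labels across each arrow. C4-C5 forms and S6-C7 forms. C5-C7 drops to a single bond, and C4-N3 ends as a double bond. Each product holds a five-membered ring.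

The one difference is the group on C4: a hydrogen in `C#[N+][S-]`, a cyanomethyl group in `N#CCC#[N+][S-]`. That places the change directly on an atom that gains a bond.

This leaves three questions. What happens to the barrier? What do the two new bonds look like at each transition state? Where does each reaction end?

For the energies, barriers are counted from the separated molecules; unless something else is named they are given in electronic energy, in the gas phase, at ωB97M-V/def2-TZVP//B3LYP-D3(BJ)/def2-SVP. In the calculation, from the hydrogen member to the cyanomethyl member the barrier in electronic energy above the separated molecules at ωB97M-V/def2-TZVP//B3LYP-D3(BJ)/def2-SVP in the gas phase goes down by 5.4 kcal/mol, from 6.9 kcal/mol to 1.5 kcal/mol.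

Now the transition states, and a word on terms: by bond order is meant the Wiberg bond order in the IAO basis, at B3LYP-D3(BJ)/def2-SVP. As for their position on the path, the transition state is early in both members. C4 carries the new group. The bond to ask about next is C4-C5, the one growing from that atom. The two members are about the same in the C4-C5 distance, the share of its change in bond order that C4-C5 has made and the share of its change in bond order that S6-C7 has made, all at the transition state. Side by side, the optimised structures have lengths of 2.15 Å for C4-C5 and 2.88 Å for S6-C7 at the transition state of the hydrogen member, and lengths of 2.16 Å for C4-C5 and 2.84 Å for S6-C7 at the transition state of the cyanomethyl member.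

The other new bond, at the sulfur end, comes next. How do its two lengths compare? S6-C7 at the transition state of the hydrogen member, 2.88 Å, is longer than that bond at the transition state of the cyanomethyl member, 2.84 Å.

Where does each reaction end? The reaction energy in electronic energy between the separate, relaxed molecules of the two sides at ωB97M-V/def2-TZVP//B3LYP-D3(BJ)/def2-SVP in the gas phase for the hydrogen member, -44.7 kcal/mol, is higher than that for the cyanomethyl member, -50.8 kcal/mol.

Finally, the barrier once more: the barrier in electronic energy above the separated molecules at B3LYP-D3(BJ)/def2-SVP in the gas phase for the cyanomethyl member, -4.2 kcal/mol, is lower than that for the hydrogen member, 2.2 kcal/mol.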